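Start with what is drawn. The open-chain reactant `C[C:9](C)=[C:6](N)[N:2]=[CH2:7]` is a chain of four reacting atoms: C9, C6, N2 and C7. C9 carries two methyl groups and is drawn with a double bond to C6. C6 carries an amino group and is joined by a single bond to N2. N2 is in turn double-bonded to C7, a plain methylene end. In the product `C[C:9]1(C)[CH2:7][N:2]=[C:6]1N` the two chain ends are joined, so a ring of four atoms closes. C9-C7 forms as the one new bond. C6-C9 drops to a single bond, C6-N2 rises to a double bond, and C7-N2 drops to a single bond. C9 ends up with four carbon neighbours, and the amino group now sits on a ring carbon that is double-bonded to the ring nitrogen.

What would one expect from these drawings alone? The forecaster reasoned that a thermal ring closure of a four-atom conjugated chain should go through a single transition state with no intermediate. The forecaster thought the open form would be comfortable thanks to its extended conjugation, and it reasoned that the small ring would be costly to make. The forecaster concluded that the closure should be clearly endothermic, so that the transition state would look like the product. The forecaster inferred that giving up the conjugation and building the ring should make the climb a hard one.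

Now to the calculated path, walked from the open chain toward the ring. Two conventions come ahead of the numbers: barriers are counted from the minimum at the reactant end of the path; unless something else is named they are given in electronic energy, in the gas phase, at B3LYP-D3(BJ)/def2-SVP. Also, by bond order is meant the Wiberg bond order in the IAO basis.

The thing to watch is the gap between the two chain ends. Near the start of the bond changes, 26% into the stretch of the path in which the bonds change, the electronic energy at B3LYP-D3(BJ)/def2-SVP in the gas phase stands at 23.6 kcal/mol above the minimum at the reactant end of the path; C9-C7 is 2.47 Å long (bond order 0.21).

Where does the top of the hill lie? The calculation puts it so: the transition state comes at 53% of the stretch of the path in which the bonds change. On the position of that point, the blind forecast that the transition state would be late does not hold: judged by how far the bond changes have come, the transition state is central.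

How high is the top? The calculation gives a 32.4 kcal/mol barrier in electronic energy above the minimum at the reactant end of the path at B3LYP-D3(BJ)/def2-SVP in the gas phase. A second energy evaluation on the same geometry gives a 33.3 kcal/mol barrier in electronic energy above the minimum at the reactant end of the path at ωB97M-V/def2-TZVP//B3LYP-D3(BJ)/def2-SVP in the gas phase. On the height, the blind forecast of 42.0 kcal/mol for the barrier in electronic energy above the minimum at the reactant end of the path at B3LYP-D3(BJ)/def2-SVP in the gas phase came out 9.6 kcal/mol too high.

Beyond the top, the same carbon-carbon distance is again the thing to look at, this time close to the ring end. There, 95% into the stretch of the path in which the bonds change, the electronic energy at B3LYP-D3(BJ)/def2-SVP in the gas phase stands at 12.6 kcal/mol above the minimum at the reactant end of the path; C9-C7 is 1.72 Å long (bond order 0.90).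

That leaves the question of whether anything interrupts the passage between the open chain and the ring. On the course of the path, the blind forecast that the path would run in one stage holds: the path runs in one stage.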